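`N#Cc1ccc([C:6]#[N+:5][CH2-:7])cc1.Fc1cc(F)cc([C:3]#[N:8])c1`

Take the two partners one at a time, and start with what you can read off the drawing. In the left-hand partner, C6 carries a benzene ring, and that ring bears a cyano group of its own in the para position. C6 is joined to N5, which has a formal positive charge, and N5 is joined to C7, a methylene end with a formal negative charge. So the reacting chain runs C6, N5, C7. In the right-hand partner, C3 is the carbon of a cyano group and N8 is its nitrogen. C3 carries a benzene ring with two fluorine atoms, both meta to that cyano group.

Here is the whole step as drawn: `N#Cc1ccc([C:6]#[N+:5][CH2-:7])cc1.Fc1cc(F)cc([C:3]#[N:8])c1>>N#Cc1ccc([C:6]2=[N:5][CH2:7][N:8]=[C:3]2c2cc(F)cc(F)c2)cc1`. As drawn, from left to right, this step is a 1,3-dipolar cycloaddition of a nitrile ylide to a cyano group.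

You can see which bonds are new: C6-C3 forms and C7-N8 forms. The product holds a five-membered ring with two nitrogen atoms in it. C6 and C3 end up as neighbours in that ring, each still carrying its benzene ring, and C7 keeps both its hydrogens and sits between N5 and N8. The para cyano group and the two fluorine atoms are drawn alike on both sides.

Now to the calculation, and to how its numbers are meant. Unless the sentence names something else, read every energy as electronic energy at B3LYP-D3(BJ)/def2-SVP in the gas phase and every barrier as measured from the complex of the two partners. Bond orders are Wiberg bond orders in the IAO basis. The path runs in one stage.

Keep your eye on two pairs of atoms, C6 with C3 and C7 with N8. 3% of the way along the stretch of the path in which the bonds change, the electronic energy at B3LYP-D3(BJ)/def2-SVP in the gas phase lies 9.7 kcal/mol above the complex of the two partners; C6-C3 measures 2.61 Å (bond order 0.07), C7-N8 measures 2.77 Å (0.05).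

Where does the transition state lie? The transition state comes at 38% of the stretch of the path in which the bonds change.

How far have the bond changes come there? Judged by how far the bond changes have come at the transition state, 24% on average (under 40% early, over 60% late), the transition state is early; the per cent of the stretch says where it lies on the way, which is another measure.

And how high is the climb to it? The calculation finds a barrier of 14.4 kcal/mol at B3LYP-D3(BJ)/def2-SVP in the gas phase, in electronic energy, above the complex of the two partners. Beside it stands a barrier of 14.8 kcal/mol at ωB97M-V/def2-TZVP//B3LYP-D3(BJ)/def2-SVP in the gas phase, in electronic energy, above the complex of the two partners.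

Now look again at C6-C3 and C7-N8. 98% of the way along the stretch of the path in which the bonds change, the electronic energy at B3LYP-D3(BJ)/def2-SVP in the gas phase lies 38.5 kcal/mol below the complex of the two partners; C6-C3 measures 1.61 Å (bond order 0.96), C7-N8 measures 1.52 Å (0.98). The path goes on beyond the point at 98% of that stretch: the energy there is still 12.1 kcal/mol above the minimum at the product end of the path. The step carries a -50.6 kcal/mol reaction energy at B3LYP-D3(BJ)/def2-SVP in the gas phase, in electronic energy, between the minima at the two ends of the path.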